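In `C/[N:7]=[CH:9]/[O:6][C:1](=O)c1ccncc1>>C[N:7]([CH:9]=[O:6])[C:1](=O)c1ccncc1`, the bond N7-C1 has to be made and the bond O6-C1 has to be broken.

As drawn, from left to right, this step is a Mumm rearrangement.

What is the molecule on the left? N7 carries a methyl group and has a double bond to C9. C9 carries one hydrogen and has a single bond to O6. O6 has C1 as its second partner. C1 is a carbonyl carbon: it has a double bond to an oxygen that bears no label, and a single bond to a pyridine ring of six atoms. That bond reaches the ring at the carbon opposite the ring nitrogen.

What is the molecule on the right? N7 has three carbon partners, all by single bonds: the methyl carbon, C9 and C1. C9 and O6 make up a formyl group, and C1 is the carbonyl carbon of the pyridine-bearing acyl group. Two carbonyl groups therefore stand on one nitrogen.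

What changes at the reacting atoms? C1 passes from O6 to N7. C9-N7 drops to a single bond. C9-O6 rises to a double bond, and C9 is left as the only partner of O6.

Both levels are run on one set of geometries, from B3LYP-D3(BJ)/def2-SVP; each reaction energy is taken between the reactant and the product, each at its lowest located minimum; all energies are electronic energies in the gas phase.

This step's reaction energy is -19.5 kcal/mol at B3LYP-D3(BJ)/def2-SVP and -17.7 kcal/mol at ωB97M-V/def2-TZVP; that is a shift of +1.8 kcal/mol.

Among the 147 steps counted for this class, the shift has its median at +2.3 kcal/mol; +1.5 kcal/mol to +3.1 kcal/mol holds eight of ten; among those counted, this step lies inside that span.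

With a further step of this class in hand, its reaction energy at B3LYP-D3(BJ)/def2-SVP plus 2.3 kcal/mol stands for the one at ωB97M-V/def2-TZVP; the margin is 0.8 kcal/mol, as far as that span reaches from the median; that margin is on the change of level alone.

Worked on this step, -19.5 kcal/mol plus 2.3 kcal/mol makes -17.2 kcal/mol, against -17.7 kcal/mol at ωB97M-V/def2-TZVP; the difference, 0.5 kcal/mol, is inside the margin.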